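Read the groups on the reacting atoms straight off the drawing: `O=[N+]([O-])c1cccc(-[c:11]2[n:6][n:3][cH:7][n:2][n:4]2)c1.CO[C:10]#[CH:9]>>CO[C:10]1=[CH:9][C@@:11]2(c3cccc([N+](=O)[O-])c3)[N:6]=[N:3][C@@H:7]1[N:2]=[N:4]2`. The step drawn here, read from left to right, is a Diels-Alder reaction of an azine with an alkyne.

The azine is a six-membered ring of four nitrogen atoms and two carbon atoms, and its two carbons, C11 and C7, stand opposite each other. C11 carries a phenyl ring, with a nitro group meta to the bond that joins the two rings. C7 carries a hydrogen. N6 and N4 flank C11, while N3 and N2 flank C7. In the alkyne, C10 bears a methoxy group through its oxygen and C9 bears a hydrogen.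

Two carbon-carbon bonds form across the azine ring: C11-C9 forms and C7-C10 forms. The carbon with the nitrophenyl group joins the hydrogen end of the alkyne, and the carbon with the hydrogen joins the methoxy end. In the old ring, C11-N6, C11-N4, N3-C7 and N2-C7 each drop to a single bond, while N6-N3 and N4-N2 each rise to a double bond. C9-C10, a triple bond in the alkyne, is a double bond in the product.

What is new in the product is a bicyclic cage: C11 and C7 are bridgeheads linked by three two-atom bridges, one of carbon and two of nitrogen. C11 now bears the nitrophenyl group, N6, N4 and C9, and C7 bears a hydrogen, N3, N2 and C10.

The class here is one where two molecules meet at the saddle point; the barriers stand above the separated molecules, and B3LYP-D3(BJ)/def2-SVP, gas phase, supplied energies, geometries and harmonic frequencies. A barrier with zero-point energy is the electronic barrier plus the change in the energy that vibrations retain at absolute zero. This step has an electronic barrier of 12.5 kcal/mol; with zero-point energy it stands at 13.1 kcal/mol: a correction of +0.6 kcal/mol. Four in five corrections among 182 counted steps of this class fall between +0.8 kcal/mol and +1.5 kcal/mol; the median is +1.1 kcal/mol; the step told here lies under that range. The rule to carry over: electronic barrier plus 1.1 kcal/mol gives the barrier with zero-point energy, within 0.4 kcal/mol for at least four in five counted steps. This step's own sum, 13.6 kcal/mol, misses the computed 13.1 kcal/mol by 0.5 kcal/mol: outside the margin.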